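Which groups sit on the reacting atoms of `CC[C@@H:8](C(=O)OC)[CH2:1][O:9][C:7](SC)=[S:5]>>CC[C:8](C(=O)OC)=[CH2:1].CS[C:7](=[O:9])[SH:5]`? C8 carries an ethyl group, a methyl ester group, H8 and the methylene carbon C1. C1 carries O9, and O9 is bonded to C7, which also carries a methylthio group and a double bond to S5.

As drawn, from left to right, this step is a Chugaev elimination.

What stands on each side? On the left is one molecule, `CC[C@H:8]([CH2:1][O:9][C:7](=[S:5])SC)C(=O)OC`, in which C8 is a stereocentre. On the right are two molecules. The first is the alkene `[CH2:1]=[C:8](CC)C(=O)OC`, whose C8 carries the ethyl and ester groups and is no stereocentre, and whose C1 carries two hydrogens. The second is `CS[C:7](=[O:9])[SH:5]`, whose C7 carries O9 as a carbonyl oxygen, the methylthio group and S5, and S5 now bears the former H8.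

Which bonds are new and which are gone? H8-S5 forms, while H8-C8 and C1-O9 break: H8 passes from C8 to S5, and O9 leaves C1.

What becomes of the bonds that remain between reacting atoms? C8-C1 rises to a double bond, O9-C7 rises to a double bond, and C7-S5 drops to a single bond.

Reaction energies are differences between the separate, relaxed molecules of the two sides; the two levels differ in how the energy is computed, not in the structures: the geometries are those of B3LYP-D3(BJ)/def2-SVP; electronic energies in the gas phase are used throughout.

The reaction energy of this step is 10.8 kcal/mol at M06-2X/def2-TZVP, 10.0 kcal/mol at ωB97M-V/def2-TZVP, a shift of -0.8 kcal/mol.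

Among the 224 steps counted for this class, the median shift is -0.8 kcal/mol, with eight of ten between -1.3 kcal/mol and -0.3 kcal/mol; this step is among those counted and lies inside that span.

Given a further step of the class, the class's rule gives that step's reaction energy at ωB97M-V/def2-TZVP as the one at M06-2X/def2-TZVP less 0.8 kcal/mol, allowing 0.5 kcal/mol, that span's farthest reach from its median; it is the shift's spread that the margin measures: how near either level comes to the true value is another matter; 0.5 kcal/mol of margin on a median of 0.8 kcal/mol is more than half: what carries to a further step is the direction of the shift more than its size.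

Worked on this step, 10.8 kcal/mol less 0.8 kcal/mol makes 10.0 kcal/mol: the value at ωB97M-V/def2-TZVP, to the tenth; if the 0.8 kcal/mol is left out, the gap comes to 0.8 kcal/mol.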